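Notes to self on a carbamoyl shift, for when I come back to this. Start from the drawing of `N[C:4](=[O:7])[C:8](=O)[C:3](N)=O`. Three carbonyl carbons sit in a row: C4, C8 and C3. C8 is the middle one, a ketone carbon with its own oxygen. C4 and C3 are the outer ones, and each carries an amino group and a carbonyl oxygen, so both ends are primary amide groups. O7 is the carbonyl oxygen on C4. It is two bonds away from C8 and three bonds away from C3.

Now the product, `N[C:4]([O:7][C:3](N)=O)=[C:8]=O`. The amide group built on C3 has left the middle carbon and ended up on O7. In terms of bonds: C8-C3 breaks and C3-O7 forms. In the drawing C4-O7 drops to a single bond, and C8-C4 rises to a double bond. C8 keeps its own oxygen, so it ends up with two double bonds, one to C4 and one to oxygen. C3 is now bonded to O7, to its amino group and to its own oxygen. At the saddle point the reacting atoms C3, C8, C4 and O7 form a ring of four atoms.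

The whole step, for reference: `N[C:4](=[O:7])[C:8](=O)[C:3](N)=O>>N[C:4]([O:7][C:3](N)=O)=[C:8]=O`.

The saddle point and the minima on both sides were optimised at B3LYP-D3(BJ)/def2-SVP, and every other level below is a single point on those geometries. Questions to carry through: how high is the barrier for moving C3 across, where does the product end sit relative to the reactant end, and how does each number depend on the level named with it?

Convention before any energy: barriers are counted from the minimum at the reactant end of the path; unless something else is named they are given in electronic energy, in the gas phase, at B3LYP-D3(BJ)/def2-SVP.

At the geometry's own level the step has a barrier in electronic energy above the minimum at the reactant end of the path at B3LYP-D3(BJ)/def2-SVP in the gas phase that comes to 70.2 kcal/mol. For the product end the same calculation gives a 32.2 kcal/mol reaction energy in electronic energy between the minima at the two ends of the path at B3LYP-D3(BJ)/def2-SVP in the gas phase.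

Next, the same level with the dispersion term taken out. There I get a barrier in electronic energy above the minimum at the reactant end of the path at B3LYP/def2-SVP//B3LYP-D3(BJ)/def2-SVP in the gas phase that comes to 69.8 kcal/mol. On the term itself: at B3LYP-D3(BJ)/def2-SVP, in electronic energy, the D3(BJ) dispersion term moves the barrier, counted from the minimum at the reactant end of the path, by 0.4 kcal/mol, which counts as about the same. The product end comes with a 31.4 kcal/mol reaction energy in electronic energy between the minima at the two ends of the path at B3LYP/def2-SVP//B3LYP-D3(BJ)/def2-SVP in the gas phase.

Now the two levels with the other basis set. One of them yields a barrier in electronic energy above the minimum at the reactant end of the path at M06-2X/def2-TZVP//B3LYP-D3(BJ)/def2-SVP in the gas phase that comes to 69.2 kcal/mol. Its companion number is a 28.9 kcal/mol reaction energy in electronic energy between the minima at the two ends of the path at M06-2X/def2-TZVP//B3LYP-D3(BJ)/def2-SVP in the gas phase.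

The remaining level has a barrier in electronic energy above the minimum at the reactant end of the path at ωB97M-V/def2-TZVP//B3LYP-D3(BJ)/def2-SVP in the gas phase that comes to 68.5 kcal/mol. Between the two ends it finds a 30.7 kcal/mol reaction energy in electronic energy between the minima at the two ends of the path at ωB97M-V/def2-TZVP//B3LYP-D3(BJ)/def2-SVP in the gas phase. As for the shift, set against B3LYP-D3(BJ)/def2-SVP, ωB97M-V/def2-TZVP//B3LYP-D3(BJ)/def2-SVP lowers the barrier, counted from the minimum at the reactant end of the path, by 1.7 kcal/mol, both in electronic energy in the gas phase.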